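What exactly changes between these two molecules in this step, and what is its barrier?

Let us begin with the groups on the reacting atoms, which can all be read from the drawing: `[CH3:3][OH:9].C[C@H](c1ccccc1F)[CH:6]=[O:4]>>[CH2:3]=[O:9].C[C@H](c1ccccc1F)[CH2:6][OH:4]`. As drawn, from left to right, this step is an uncatalysed transfer of two hydrogens from an alcohol to a carbonyl group.

The alcohol is methanol, `[CH3:3][OH:9]`. Its carbon C3 bears three hydrogens, H3 among them, and the oxygen O9, which bears H9. The carbonyl partner is an aldehyde, `C[C@@H]([CH:6]=[O:4])c1ccccc1F`. Its carbon C6 bears one hydrogen and is double-bonded to O4. The neighbouring carbon on C6 is a stereocentre bearing a methyl group, a hydrogen and a phenyl ring, and that ring has fluorine on the ring carbon next to the point of attachment.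

Two bonds break: H3-C3 and O9-H9. Two bonds form: H3-C6 and H9-O4. C3-O9 rises to a double bond, and C6-O4 drops to a single bond. The products are formaldehyde, `[CH2:3]=[O:9]`, whose C3 now bears two hydrogens and a double bond to O9, and the alcohol `C[C@@H]([CH2:6][OH:4])c1ccccc1F`, whose C6 now bears the former H3 and whose O4 now bears the former H9.

The two barriers are taken from the separated molecules; one level serves throughout, B3LYP-D3(BJ)/def2-SVP in the gas phase, for geometries and harmonic frequencies too; in this class two molecules meet at the saddle point. Vibrations keep half a quantum each even at absolute zero: the zero-point energy; its change on the way to the saddle point goes into the barrier. This step's barrier goes from 21.6 kcal/mol in electronic energy to 19.4 kcal/mol with zero-point energy: by -2.2 kcal/mol. Over 131 counted steps of the class: a median correction of -2.4 kcal/mol, -2.9 kcal/mol to -2.0 kcal/mol for four in five; this step's correction lies inside that range. With 2.4 kcal/mol taken off, the electronic barrier met the barrier with zero-point energy within 0.5 kcal/mol in at least four of five counted steps; the same serves for a further step of the class. The rule's answer for this step is 19.2 kcal/mol, the calculated barrier 19.4 kcal/mol; they part by 0.2 kcal/mol: inside the margin.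

How often such an estimate holds was counted on some computed cases of the class; for further cases it may hold less often.

B3LYP-D3(BJ)/def2-SVP puts this step's electronic barrier too low: on the same geometries ωB97M-V/def2-TZVP gives 30.2 kcal/mol.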